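`C[S:8]C.COC(=O)[CH2:4][Cl:9]`

The bonds at stake are S8-C4 and C4-Cl9, in `C[S:8]C.COC(=O)[CH2:4][Cl:9]>>COC(=O)[CH2:4][S+:8](C)C.[Cl-:9]`. S8-C4 forms and C4-Cl9 breaks. Both bonds share the methylene carbon C4, which also carries the ester group. As drawn, from left to right, this step is a bimolecular alkylation of a sulfide by an alkyl halide to a sulfonium salt.

On the left stand two neutral molecules: `C[S:8]C`, whose sulfur S8 carries two methyl groups, and `COC(=O)[CH2:4][Cl:9]`, whose C4 holds the chlorine Cl9. On the right stand two ions: in `COC(=O)[CH2:4][S+:8](C)C` S8 has three carbon neighbours and a formal positive charge, and `[Cl-]` is the chlorine as an anion. Several questions are open. How high is the barrier of this step? From which point is that height counted? What does it come to at other levels on the same geometries? What does the surrounding medium do to it? Where does the path end?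

The height comes first. What follows is electronic energy at ωB97M-V/def2-TZVP on geometries from B3LYP-D3(BJ)/ma-def2-SVP (with p functions on hydrogen) in a conductor-like polarizable continuum model of acetonitrile wherever nothing else is named, with each barrier counted from the separated molecules; the geometries were optimised in that medium too. For this step, the calculation finds an 18.8 kcal/mol barrier in electronic energy above the separated molecules at ωB97M-V/def2-TZVP//B3LYP-D3(BJ)/ma-def2-SVP (with p functions on hydrogen) in a conductor-like polarizable continuum model of acetonitrile.

From which point is the climb counted? The separated molecules are one starting point. The minimum at the reactant end of the path, the complex of the two partners, is a starting point of its own. The same saddle point then carries a 21.6 kcal/mol barrier in electronic energy above the complex of the two partners at ωB97M-V/def2-TZVP//B3LYP-D3(BJ)/ma-def2-SVP (with p functions on hydrogen) in a conductor-like polarizable continuum model of acetonitrile. How far apart do the two starting points lie at the level of the geometries? Counted from the complex of the two partners the barrier in electronic energy at B3LYP-D3(BJ)/ma-def2-SVP (with p functions on hydrogen) in a conductor-like polarizable continuum model of acetonitrile is 3.9 kcal/mol higher than counted from the separated molecules. Keep basis-set superposition in mind: with a double-zeta basis, partners that sit close use each other's basis functions, so the complex and the saddle point both come out a few kcal/mol too low relative to the separated molecules.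

Now the saddle point and the minima stay as they are, and only the method behind the energy changes. How far does the barrier move? On the geometries optimised at B3LYP-D3(BJ)/ma-def2-SVP (with p functions on hydrogen), the saddle point's and those of the minima on both sides, the barrier in electronic energy above the separated molecules in a conductor-like polarizable continuum model of acetonitrile comes to 9.5 kcal/mol at B3LYP-D3(BJ)/ma-def2-SVP (with p functions on hydrogen), 11.0 kcal/mol at B3LYP-D3(BJ)/def2-TZVP, 18.7 kcal/mol at M06-2X/def2-TZVP, 19.5 kcal/mol at ωB97X-D/def2-TZVP and 18.8 kcal/mol at ωB97M-V/def2-TZVP.

That leaves the surrounding medium. Three continuum media can be set against the same reference, on the same geometries. In the first comparison, going from the gas phase to a conductor-like polarizable continuum model of dichloromethane at B3LYP-D3(BJ)/ma-def2-SVP (with p functions on hydrogen), both on the geometries optimised in a conductor-like polarizable continuum model of acetonitrile, in electronic energy, lowers the barrier, counted from the separated molecules, by 6.8 kcal/mol. In the second, which uses the medium of the geometries, going from the gas phase to a conductor-like polarizable continuum model of acetonitrile at B3LYP-D3(BJ)/ma-def2-SVP (with p functions on hydrogen), both on the geometries optimised in a conductor-like polarizable continuum model of acetonitrile, in electronic energy, lowers the barrier, counted from the separated molecules, by 7.7 kcal/mol. In the third, going from the gas phase to a conductor-like polarizable continuum model of water at B3LYP-D3(BJ)/ma-def2-SVP (with p functions on hydrogen), both on the geometries optimised in a conductor-like polarizable continuum model of acetonitrile, in electronic energy, lowers the barrier, counted from the separated molecules, by 7.9 kcal/mol.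

Where does the step lead? At the end of the path stand the sulfonium cation and the chloride. The step has a reaction energy in electronic energy between the minima at the two ends of the path at B3LYP-D3(BJ)/ma-def2-SVP (with p functions on hydrogen) in a conductor-like polarizable continuum model of acetonitrile that comes to -6.0 kcal/mol. The path shows a reaction energy in electronic energy between the minima at the two ends of the path at ωB97M-V/def2-TZVP//B3LYP-D3(BJ)/ma-def2-SVP (with p functions on hydrogen) in a conductor-like polarizable continuum model of acetonitrile that comes to -2.7 kcal/mol.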